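As drawn, the reacting atoms run from a ring carbon with its one hydrogen, through a short chain, to a hydroxyl group: `C1OC[CH:4]1[CH2:5][CH2:8][OH:6]>>C1OC[C:4]1=[CH2:5].[H][H].[O:6]=[CH2:8]`. A class here gathers steps in which the same bonds change; in this step a hydrogen-hydrogen bond forms, a carbon-carbon bond breaks, a carbon-hydrogen bond breaks, a hydrogen-oxygen bond breaks, a carbon-carbon single bond becomes a double bond and a carbon-oxygen single bond becomes a double bond; its fellow members are steps that start from one molecule, from two public data sets, recomputed here. Membership goes by the changing bonds and by which of them share an atom, not by what else the molecule bears; the largest member has 8 non-hydrogen atoms.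

The starting molecule is a four-membered ring of three carbons and one oxygen, and it carries a two-carbon alcohol chain. C4 is the ring carbon that bears this chain, and its hydrogen is H4. Both ring neighbours of C4 are methylene carbons, and each of them is joined to the ring oxygen. The chain runs from C4 through the methylene carbons C5 and C8 to the hydroxyl oxygen O6, whose hydrogen is H6. One molecule gives three. The C4-H4 bond breaks and the O6-H6 bond breaks, and the new H6-H4 bond makes a hydrogen molecule. The C8-C5 bond breaks, which cuts the chain in the middle. C5-C4 rises to a double bond, and O6-C8 rises to a double bond. The ring product now bears a methylene group at C4, joined by that double bond, and C8 with O6 is formaldehyde. At the saddle point, H4, C4, C5, C8, O6 and H6 form a ring of six atoms.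

Both barriers count from the minimum at the reactant end of the path, at B3LYP-D3(BJ)/def2-SVP, with geometries and harmonic frequencies of that level, as an ideal gas at 298.15 K and 1 atm; in this class one molecule passes through the saddle point. To the electronic barrier are added the changes in zero-point energy and thermal enthalpy and the entropy term, which is minus the temperature times the change in entropy. In electronic energy the barrier is 85.0 kcal/mol, in free energy 76.5 kcal/mol: this step's correction comes to -8.5 kcal/mol. A lone molecule gives up neither its translation nor much of its rotation on the way up, so the entropy term stays small: -0.4 kcal/mol. In the 41 steps counted for this class the median correction is -7.5 kcal/mol, four in five from -8.7 kcal/mol to -5.5 kcal/mol; this step's correction lies inside that range. For a further step of the class: its electronic barrier less 7.5 kcal/mol, margin 2.0 kcal/mol: enough in at least four of five counted steps. Applied here the rule yields 77.5 kcal/mol, the calculation 76.5 kcal/mol; that leaves 1.0 kcal/mol, which is inside the margin. With the geometries unchanged, a better level, ωB97M-V/def2-TZVP, gives this step an electronic barrier of 94.2 kcal/mol.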